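Student: This imine with a ketone next door, `[H]/[N:6]=[CH:7]\[C:1](C)(C)[C:2](C)=O`, can rearrange or fall apart; how do I tell what the acetyl group does?

Tutor: Let me turn that into one pointed question: when C1-C2 breaks, what does the acetyl carbon C2 pick up in its place? Start from the labelled structure, `[H]/N=[CH:7]\[C:1](C)(C)[C:2](C)=O`. C1 is the quaternary carbon. It carries two methyl groups, the acetyl carbon C2 and the imine carbon C7. C7 in turn bears the hydrogen H7 and is doubly bonded to the nitrogen, which the second labelling, `[H]/[N:6]=[CH:7]\[C:1](C)(C)[C:2](C)=O`, calls N6.

From here the fork can be read off the drawing. On path 1, `[H]/N=[CH:7]\[C:1](C)(C)[C:2](C)=O>>C[C:1](C)=[C:7]=N.C[CH:2]=O`, C2 takes the hydrogen: C2-H7 forms, C7-H7 breaks, C1-C2 breaks, and the molecule splits into `CC(C)=C=N` and `CC=O`. On path 2, `[H]/[N:6]=[CH:7]\[C:1](C)(C)[C:2](C)=O>>C[C:2](=O)[NH:6][CH:7]=[C:1](C)C`, C2 takes the nitrogen: N6-C2 forms, C2-C1 breaks, and the acetyl group ends up on nitrogen in the single product `C[C:2](=O)[NH:6][CH:7]=[C:1](C)C`. In both products C1-C7 rises to a double bond, and on path 2 N6-C7 drops to a single bond. In each path the reacting atoms form a ring of four atoms at the transition state. The open questions are these. How far has each bond come at each saddle point? How evenly do the bonds change? How high is each barrier?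

Take path 1 to its saddle point and look at the hydrogen in flight. In the optimised structure, C7-H7 at the transition state of path 1, 1.77 Å, is longer than C2-H7, 1.26 Å. The carbon-carbon bond that has to go stands beside them, with C1-C2 measuring 1.71 Å at the transition state of path 1. To speak of progress we need a yardstick: by bond order is meant the Wiberg bond order in the IAO basis, at B3LYP-D3(BJ)/def2-SVP. On that yardstick, C2-H7 is further along than C1-C2 at the transition state of path 1, and likewise C7-H7 is further along than C1-C2 at the transition state of path 1. For the whole set, on average the three forming and breaking bonds stand at 59% of their change in bond order at the transition state of path 1.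

Now path 2, where a whole acetyl group travels. Its saddle point shows 2.08 Å for N6-C2 and 2.26 Å for C2-C1 at the transition state of path 2. Which of the two has come further? The bond orders say that C2-C1 is further along than N6-C2 at the transition state of path 2. Here on average the two forming and breaking bonds stand at 51% of their change in bond order at the transition state of path 2. As for where the saddle points lie along their paths, the transition state is central in both paths. On how evenly the bonds change, the synchronicity at the transition state of path 1, 0.71, is larger than that at the transition state of path 2, 0.50.

Only now do the energies come in, and they need a convention: the level is ωB97M-V/def2-TZVP//B3LYP-D3(BJ)/def2-SVP in the gas phase and the energies are given in electronic energy, unless something else is named; a barrier is counted from the minimum at the reactant end of the path. What does each set of products give back? The calculation finds that the reaction energy in electronic energy between the minima at the two ends of the path at ωB97M-V/def2-TZVP//B3LYP-D3(BJ)/def2-SVP in the gas phase on path 2, -13.8 kcal/mol, is lower than that on path 1, 27.2 kcal/mol. Then the two barriers: from path 1 to path 2 the barrier in electronic energy above the minimum at the reactant end of the path at ωB97M-V/def2-TZVP//B3LYP-D3(BJ)/def2-SVP in the gas phase goes down by 21.7 kcal/mol, from 85.6 kcal/mol to 63.9 kcal/mol. That leaves the verdict you asked for: path 2 is favoured over path 1, of the paths computed.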